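`Cl/[CH:7]=[CH:5]\[CH:3]=[CH2:9].N#C[C:2]#[CH:6]`

Six carbon atoms, C9, C3, C5, C7, C2 and C6, make up the ring of reacting atoms at the saddle point. Four of them come from the chlorodiene `Cl/[CH:7]=[CH:5]\[CH:3]=[CH2:9]`, in which C7 bears the chlorine and C9 is the methylene end. The other two come from the alkyne `N#C[C:2]#[CH:6]`, in which C2 bears the cyano group and C6 bears a hydrogen. In the product `N#C[C:2]1=[CH:6][CH2:9][CH:3]=[CH:5][C@@H:7]1Cl` two bonds are new: C9-C6 forms and C7-C2 forms. In the diene, C9-C3 drops to a single bond, C5-C7 drops to a single bond, and C3-C5 rises to a double bond. The triple bond of the alkyne is drawn as a double bond in the product. The carbon with the chlorine thus ends up next to the carbon with the cyano group.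

The saddle point and the minima on both sides were optimised at B3LYP-D3(BJ)/def2-SVP in the gas phase; every other level enters as a single point on those geometries. How high is the barrier at each level, and how much does the number move when the level changes? As a convention, what follows is electronic energy at B3LYP-D3(BJ)/def2-SVP in the gas phase wherever nothing else is named, with each barrier counted from the separated molecules.

For the climb to the saddle point, on the geometries optimised at B3LYP-D3(BJ)/def2-SVP, the saddle point's and those of the minima on both sides, the barrier in electronic energy above the separated molecules in the gas phase comes to 18.7 kcal/mol at B3LYP-D3(BJ)/def2-SVP, 26.3 kcal/mol at B3LYP/6-31G(d), 18.2 kcal/mol at B3LYP-D3(BJ)/6-31G(d), 22.7 kcal/mol at M06-2X/6-31G(d), 22.9 kcal/mol at M06-2X/def2-SVP and 23.8 kcal/mol at ωB97X-D/def2-SVP.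

The reaction energies are taken in the same order of levels. The geometry's own level gives a reaction energy in electronic energy between the separate, relaxed molecules of the two sides at B3LYP-D3(BJ)/def2-SVP in the gas phase that comes to -66.3 kcal/mol. Next comes a reaction energy in electronic energy between the separate, relaxed molecules of the two sides at B3LYP/6-31G(d)//B3LYP-D3(BJ)/def2-SVP in the gas phase that comes to -60.4 kcal/mol, and then a reaction energy in electronic energy between the separate, relaxed molecules of the two sides at B3LYP-D3(BJ)/6-31G(d)//B3LYP-D3(BJ)/def2-SVP in the gas phase that comes to -67.4 kcal/mol. The calculation then gives a reaction energy in electronic energy between the separate, relaxed molecules of the two sides at M06-2X/6-31G(d)//B3LYP-D3(BJ)/def2-SVP in the gas phase that comes to -69.0 kcal/mol. It is followed by a reaction energy in electronic energy between the separate, relaxed molecules of the two sides at M06-2X/def2-SVP//B3LYP-D3(BJ)/def2-SVP in the gas phase that comes to -68.4 kcal/mol. The list closes with a reaction energy in electronic energy between the separate, relaxed molecules of the two sides at ωB97X-D/def2-SVP//B3LYP-D3(BJ)/def2-SVP in the gas phase that comes to -72.3 kcal/mol.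

What remains is the shift of the barrier at each level. Set against B3LYP-D3(BJ)/def2-SVP, B3LYP/6-31G(d)//B3LYP-D3(BJ)/def2-SVP raises the barrier, counted from the separated molecules, by 7.6 kcal/mol, both in electronic energy in the gas phase. Set against B3LYP-D3(BJ)/def2-SVP, B3LYP-D3(BJ)/6-31G(d)//B3LYP-D3(BJ)/def2-SVP moves the barrier, counted from the separated molecules, by 0.5 kcal/mol, which counts as about the same, both in electronic energy in the gas phase. Set against B3LYP-D3(BJ)/def2-SVP, M06-2X/6-31G(d)//B3LYP-D3(BJ)/def2-SVP raises the barrier, counted from the separated molecules, by 4.1 kcal/mol, both in electronic energy in the gas phase. Set against B3LYP-D3(BJ)/def2-SVP, M06-2X/def2-SVP//B3LYP-D3(BJ)/def2-SVP raises the barrier, counted from the separated molecules, by 4.2 kcal/mol, both in electronic energy in the gas phase. Set against B3LYP-D3(BJ)/def2-SVP, ωB97X-D/def2-SVP//B3LYP-D3(BJ)/def2-SVP raises the barrier, counted from the separated molecules, by 5.1 kcal/mol, both in electronic energy in the gas phase.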